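What can be trusted before any number is known? Only the drawing. The reactant `C[C:9](/[CH:4]=[CH:5]\O)=[CH:6]\N` is an open chain of four reacting carbons, C6, C9, C4 and C5. An amino group sits on C6 and a hydroxyl group on C5, the two ends of the chain. A methyl group sits on C9, an inner carbon, and C4 carries only hydrogen. In the product `C[C:9]1=[CH:4][C@@H:5](O)[C@H:6]1N` the ends are joined. C5-C6 forms, and the four reacting carbons make a ring of four atoms. C9-C6 drops to a single bond. C5-C4 drops to a single bond. C9-C4 rises to a double bond. Nothing breaks.

What would one expect from this alone? The forecaster reasoned that the electrons would simply cycle round the four carbons, so it expected one transition state and a path without an intermediate. The forecaster argued that the open chain should be stabilised by its two heteroatom groups and that the small ring would give this up. It reasoned that the closure should therefore cost energy, so the transition state would lie toward the product side. For the height, the forecaster thought that the two groups on the turning ends should ease a barrier that it expected to be high by nature.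

Each of these points needs a number to test it, and numbers need conventions. On the energies: what follows is electronic energy at B3LYP-D3(BJ)/def2-SVP in the gas phase wherever nothing else is named, with each barrier counted from the minimum at the reactant end of the path. On the measure of bonding: the bond orders are of Wiberg's kind, in the IAO basis.

Where does the top of the path lie, and how do C5 and C6 stand to each other there? At the top of the path, 56% into the stretch of the path in which the bonds change, the electronic energy at B3LYP-D3(BJ)/def2-SVP in the gas phase stands at 45.9 kcal/mol above the minimum at the reactant end of the path; C5-C6 is 2.16 Å long (bond order 0.49). On the place of the saddle point, the blind forecast that the transition state would be late does not hold: judged by how far the bond changes have come, the transition state is central.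

How high is the climb, then? The calculation gives a barrier of 45.9 kcal/mol in electronic energy above the minimum at the reactant end of the path at B3LYP-D3(BJ)/def2-SVP in the gas phase. Does that height depend on the method? A second treatment on the same geometries gives a barrier of 45.7 kcal/mol in electronic energy above the minimum at the reactant end of the path at ωB97M-V/def2-TZVP//B3LYP-D3(BJ)/def2-SVP in the gas phase. On the height: the blind forecast of 38.0 kcal/mol for the barrier in electronic energy above the minimum at the reactant end of the path at B3LYP-D3(BJ)/def2-SVP in the gas phase came out 7.9 kcal/mol too low.

What is left to ask lies beyond the top. Look at the new ring bond once more, close to the end of the stretch, and at the energy that the molecule still holds there: 99% into the stretch of the path in which the bonds change, the electronic energy at B3LYP-D3(BJ)/def2-SVP in the gas phase stands at 25.0 kcal/mol above the minimum at the reactant end of the path; C5-C6 is 1.71 Å long (bond order 0.87).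

One question remains, whether anything interrupts the way between the two ends of the path. On that count, the blind forecast that the path would run in one stage holds: the path has a single stage.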